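`C=[N:6][C@H:2](C)[NH:9][CH:7]=O>>[H]/[N:9]=[CH:2]\C.C=[N:6][CH:7]=O`

As drawn, the starting molecule is a carbon bearing a methyl group, a methylene imine nitrogen and a formamide nitrogen. The formyl group changes nitrogen and the molecule splits in two: C7-N6 forms, while N9-C7 and C2-N6 break. The products are an imine of acetaldehyde and a formyl methylene imine. In the calculation, where the path ends, the product molecules lie side by side in one complex.

In e, and in the order reactant end of the path, transition state, product end, the labelled atoms bear these IAO charges, at B3LYP-D3(BJ)/def2-SVP: C7 0.31, 0.30, 0.32; N9 -0.34, -0.59, -0.43; C2 0.11, 0.12, 0.07; N6 -0.25, -0.05, -0.26. N6 is the imine nitrogen that carries the methylene end, and N9 is the formamide nitrogen with its hydrogen; both sit on C2. For these two nitrogens, N6 is more positive at the transition state than at either end of the path: by 0.20 e than at the reactant end, by 0.21 e than at the product end; N9 is more negative at the transition state than at either end of the path: by 0.25 e than at the reactant end, by 0.16 e than at the product end.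

Again reactant end, transition state, product end of the path: the Wiberg orders (IAO basis, at B3LYP-D3(BJ)/def2-SVP) of the bonds that change: C7-N6 0.01, 0.90, 1.07; N9-C7 1.21, 0.24, 0.01; C2-N6 0.99, 0.80, 0.00; C2-N9 0.98, 1.15, 1.97. The reacting atoms C7, N6, C2 and N9 form a ring of four atoms at the transition state, with the formyl carbon C7 between the two nitrogens. Around that ring, at the transition state C7-N6, which forms, has gone through 84% of its change in bond order, the most among the bonds that form or break, and C2-N6, which breaks, through 19%, the least. Over the bonds that form or break (C7-N6, N9-C7 and C2-N6), and not over those that only change their order, the synchronicity at the transition state comes to 0.66; at 1 all of them would have gone through the same share of their change in bond order. The transition state has a single imaginary frequency of 123i cm-1; of the stretching of the three forming and breaking bonds in that mode N9-C7 makes up the largest share, 91%.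

N6 holds the bond to the formyl carbon and the bond to C2; N9 holds its own two bonds of the ring. The Wiberg orders of an atom's own changing bonds, summed at the reactant end of the path, then at the transition state, then at the product end: N6 (C7-N6 and C2-N6): 1.00, 1.70, 1.07, with its highest value at the transition state; N9 (N9-C7 and C2-N9): 2.19, 1.39, 1.98, with its lowest value at the transition state. Where a labelled nitrogen or oxygen atom with two or more changing bonds is more positive at the transition state than at either end of the path, the sum of these bonds' orders is highest at the transition state, by 0.10 or more against both ends, in 97 of every 100 such atoms in the steps computed for this set as this one was, neither highest nor lowest by that much in 2, and lowest in 1; N6 belongs to the 97 with the highest sum at the transition state.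

For this passage of the formyl group from one nitrogen on C2 to the other, the calculation gives a barrier of 61.8 kcal/mol in electronic energy above the minimum at the reactant end of the path at ωB97M-V/def2-TZVP//B3LYP-D3(BJ)/def2-SVP in the gas phase.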